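`[CH:9]#[N+:2][S-:6].CS[CH:4]=[CH2:8]>>CS[C@@H:4]1[S:6][N:2]=[CH:9][CH2:8]1`

`O=[N+]([O-])c1cccc([C:9]#[N+:2][S-:6])c1.CS[CH:4]=[CH2:8]>>CS[C@H:4]1[S:6][N:2]=[C:9](c2cccc([N+](=O)[O-])c2)[CH2:8]1`

Taken from left to right as drawn, each of the two reactions is a 1,3-dipolar cycloaddition of a nitrile sulfide to an alkene.

Both reactions start from the same alkene, `[CH2:8]=[CH:4]SC`, in which C4 bears the methylthio group and C8 is a methylene end. Its partner on the left-hand side is a nitrile sulfide with the atoms C9, N2 and S6 in a row: C9 is triply bonded to N2, N2 carries a positive formal charge and S6 a negative one. In the hydrogen member this partner is `[CH:9]#[N+:2][S-:6]`, and in the 3-nitrophenyl member it is `O=[N+]([O-])c1cccc([C:9]#[N+:2][S-:6])c1`. The right-hand side of each reaction is one molecule with a five-membered ring of one sulfur, one nitrogen and three carbon atoms: `CS[C@H:4]1[CH2:8][CH:9]=[N:2][S:6]1` for the hydrogen member, `CS[C@@H:4]1[CH2:8][C:9](c2cccc([N+](=O)[O-])c2)=[N:2][S:6]1` for the 3-nitrophenyl member. The ring runs through S6, C4, C8, C9 and N2 and closes back on S6. In both members, C9-C8 forms and S6-C4 forms. C8-C4 drops to a single bond, and C9-N2, triple on the left-hand side, is drawn double on the right-hand side. No connection between two atoms is gone, and the formal charges on N2 and S6 are absent from the ring. The one group that changes is a hydrogen atom in the hydrogen member and a 3-nitrophenyl group in the 3-nitrophenyl member. On each side of each reaction it stands directly on C9, an atom whose bonds change. The nitro group of the 3-nitrophenyl member lies further off, at the meta position of the benzene ring relative to C9.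

Gas phase and electronic energy are common to the four reaction energies; one definition serves both members: right-hand side less left-hand side, taken between the separate, relaxed molecules of the two sides; structures are not part of the comparison: reactants and products are those optimised at B3LYP-D3(BJ)/def2-SVP for both levels; two reaction energies within 1.0 kcal/mol of each other are too close to call; otherwise the more negative one is named as the lower.

For the reaction energy at B3LYP-D3(BJ)/def2-SVP the calculation returns -48.3 kcal/mol for the hydrogen member and -49.1 kcal/mol for the 3-nitrophenyl member: too close to call, the difference being 0.8 kcal/mol.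

At ωB97M-V/def2-TZVP the reaction energy of the hydrogen member is -54.5 kcal/mol and that of the 3-nitrophenyl member -56.3 kcal/mol; the 3-nitrophenyl member's reaction energy is the lower of the two, by 1.8 kcal/mol.

The difference, the 3-nitrophenyl member's reaction energy less the hydrogen member's, is itself a reaction energy: that of a formal exchange, the 3-nitrophenyl member's reaction run forwards and the hydrogen member's run backwards.

As the level changes, the hydrogen member's reaction energy shifts by -6.2 kcal/mol, the 3-nitrophenyl member's by -7.2 kcal/mol; the difference reads -0.8 kcal/mol at B3LYP-D3(BJ)/def2-SVP and -1.8 kcal/mol at ωB97M-V/def2-TZVP and so changes by 1.0 kcal/mol.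

For this class the count runs over 1,131 pairs, which draw on 621 reactions: signs aside, the median is 7.4 kcal/mol for a reaction energy's shift and 0.5 kcal/mol for a difference's change, and 1.1 kcal/mol bounds the change in eight pairs out of ten; a lower member is named at B3LYP-D3(BJ)/def2-SVP in 879 pairs; at ωB97M-V/def2-TZVP that member stays lower in 798, gives way in none, and the call is too close in 81; this pair is one of the pairs counted for the class.

For a pair of the class that was not counted, the difference at B3LYP-D3(BJ)/def2-SVP is kept as the estimate at ωB97M-V/def2-TZVP, with 1.1 kcal/mol either way covering eight cases out of ten; the ranking is kept in 798 of 879 ranked pairs; for a single reaction energy the median shift is 7.4 kcal/mol: at least twice a difference's 0.5 kcal/mol; the accuracy of either level is not what these counts test.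

Held against that rule, this pair's difference changes by 1.0 kcal/mol, within the rule's 1.1 kcal/mol; at B3LYP-D3(BJ)/def2-SVP no lower member can be named, while at ωB97M-V/def2-TZVP the 3-nitrophenyl member lies lower.

How often such an estimate holds was counted on some computed cases of the class; for further cases it may hold less often.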